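What does the barrier of this step come to in the two calculations, and what do I allow for on a next step of its kind?

Here is the step as drawn: `CCO[C:7](/[CH:3]=[N:1]/C)=[N+:4]=[N-:9]>>CCO[c:7]1[cH:3][n:1](C)[n:9][n:4]1`. The step drawn here, read from left to right, is a ring closure of an alpha-diazoimine to a 1,2,3-triazole. C7 carries the ethoxy group and belongs to the diazo group, double-bonded to N4, which is double-bonded to the end atom N9; N4 bears the formal positive charge, N9 the negative one. C7 is also bonded to C3, which bears one hydrogen and a double bond to N1, the imine nitrogen with its methyl group. N1-N9 forms, N1-C3 and C7-N4 drop to single bonds, and C3-C7 rises to a double bond. The product is a ring of five atoms, two carbons and three nitrogens, with no formal charges.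

Electronic energies in the gas phase, barriers from the reactant at its lowest located minimum; both levels on geometries from B3LYP-D3(BJ)/def2-SVP. From B3LYP/def2-SVP to B3LYP-D3(BJ)/def2-SVP this step's barrier goes from 7.3 kcal/mol to 6.2 kcal/mol: by -1.1 kcal/mol. That move has a median of -0.6 kcal/mol in its class (80 steps computed alike) and runs from -1.1 kcal/mol to +0.1 kcal/mol in eight of ten: this step lies at the lower edge of that span. The class's median move, -0.6 kcal/mol, is smaller than the allowance, so it is the allowance that counts; the barrier at B3LYP-D3(BJ)/def2-SVP of a next step computed alike is estimated by its barrier at B3LYP/def2-SVP with the class's median added, give or take 0.7 kcal/mol: in the class itself that held for eight of ten or more of the steps. If nothing is added, this step's barrier at B3LYP/def2-SVP is 1.1 kcal/mol off the one at B3LYP-D3(BJ)/def2-SVP; the sum with the median, 6.7 kcal/mol, is 0.5 kcal/mol off, within the allowance. This step belongs to the 80 steps counted.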